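I start with the fork. Both paths begin from the same two molecules, the azide `Fc1ccc([N:3]=[N+:4]=[N-:9])cc1` and the alkyne `C[C:6]#[C:8]c1ccccn1`. Both paths close a ring of five atoms, three nitrogens and two carbons. What differs is which nitrogen goes to which carbon.

I read the atoms before anything else. N3 is the azide nitrogen that carries the fluorophenyl ring. N4 is the middle nitrogen, with the formal plus charge. N9 is the terminal nitrogen, with the formal minus charge. On the alkyne, C6 carries the methyl group and C8 carries the pyridine ring. That ring is joined through the carbon next to its own nitrogen.

Now I take path 2, as drawn: `Fc1ccc([N:3]=[N+:4]=[N-:9])cc1.C[C:6]#[C:8]c1ccccn1>>C[c:6]1[n:9][n:4][n:3](-c2ccc(F)cc2)[c:8]1-c1ccccn1`. Here N3-C8 forms and N9-C6 forms. The product is `C[c:6]1[n:9][n:4][n:3](-c2ccc(F)cc2)[c:8]1-c1ccccn1`. I walk round its new ring: C6, N9, N4, N3, C8, and back to C6. The nitrogen with the fluorophenyl ring is now bonded to the carbon with the pyridine ring.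

Path 1 is the other pairing, as drawn: `Fc1ccc([N:3]=[N+:4]=[N-:9])cc1.C[C:6]#[C:8]c1ccccn1>>C[c:6]1[n:3](-c2ccc(F)cc2)[n:4][n:9][c:8]1-c1ccccn1`. Here N3-C6 forms and N9-C8 forms. The product is `C[c:6]1[c:8](-c2ccccn2)[n:9][n:4][n:3]1-c1ccc(F)cc1`. I walk round again: C6, N3, N4, N9, C8, and back to C6. This time the nitrogen with the fluorophenyl ring is bonded to the carbon with the methyl group.

I fix what the two paths share. Two bonds form on each, and the same four atoms take part. N4 stays between N3 and N9. C6 and C8 stay bonded to each other. Each substituent keeps its atom. Only the pairing is swapped.

That leaves my questions. Where along each path does the transition state stand? How high is each barrier? What charges do the two alkyne carbons carry at each saddle point? What reaction energy does each path have?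

I go to the transition states. I need one convention for this: by bond order is meant the Wiberg bond order in the IAO basis, by charge the IAO charge, at B3LYP-D3(BJ)/def2-SVP. On path 1 the reacting atoms form a ring of five atoms at the saddle point. As for the place of the saddle points along the paths, the transition state is early in both paths.

Next I want the heights. The level is ωB97M-V/def2-TZVP//B3LYP-D3(BJ)/def2-SVP in the gas phase, the energies are given in electronic energy and a barrier is counted from the separated molecules, unless something else is named. I put the two paths side by side: going from path 2 to path 1 raises the barrier in electronic energy above the separated molecules at ωB97M-V/def2-TZVP//B3LYP-D3(BJ)/def2-SVP in the gas phase by 1.7 kcal/mol, from 19.0 kcal/mol to 20.7 kcal/mol. For the verdict of the calculation, path 2 is favoured over path 1, of the paths computed.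

Now I ask what sets the two saddle points apart, one question at a time. Much of the comparison goes in a single step: the two paths are about the same in the mean share of their change in bond order that the two forming bonds have made, the charge on N3, the charge on N9 and the synchronicity, all at the transition state. I turn to the two alkyne carbons, where the pairing differs. Path 2 shows -0.04 e on C8 at the transition state of path 2 and -0.01 e on C6. Path 1 shows 0.03 e on C6 at the transition state of path 1 and -0.08 e on C8.

I stay with path 1 and its pair of new bonds: at the transition state of path 1, N9-C8 and N3-C6 are about equally far along.

Now the two products. The reaction energy in electronic energy between the separate, relaxed molecules of the two sides at ωB97M-V/def2-TZVP//B3LYP-D3(BJ)/def2-SVP in the gas phase on path 1, -75.2 kcal/mol, is lower than that on path 2, -71.4 kcal/mol.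

Last, I set the two barriers side by side again: the barrier in electronic energy above the separated molecules at B3LYP-D3(BJ)/def2-SVP in the gas phase on path 2, 13.2 kcal/mol, is lower than that on path 1, 14.8 kcal/mol.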